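What the forecaster could see was the drawing of the step and the list of bonds that change; it could see no energy, no length and no charge from the calculation. The step as drawn is `CO/C=C(C(F)(F)F)/[CH:4]=[CH:7]\[CH:2]=[CH:1]/[CH3:3]>>CO/C=C(\C(F)(F)F)[CH2:4]/[CH:7]=[CH:2]\[CH:1]=[CH2:3]`. The step drawn here, read from left to right, is a [1,5]-sigmatropic hydrogen shift.

In the reactant, C3 is a methyl carbon that carries H3, and it stands at one end of the chain C3, C1, C2, C7, C4. C1-C2 and C7-C4 are the double bonds of that chain. C4 is joined to a further alkene carbon that bears the trifluoromethyl group, and the other carbon of that alkene bears the methoxy group. H3-C3 breaks and H3-C4 forms, so C4 ends up as a methylene carbon and C3 as a methylene end. Along the chain, C3-C1 rises to a double bond, C1-C2 drops to a single bond, C2-C7 rises to a double bond and C7-C4 drops to a single bond.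

The forecaster reasoned that the product would lose the conjugation that runs through the reactant, since the saturated C4 would stand between the diene and the alkene with the trifluoromethyl group. The forecaster concluded that the shift should run uphill and that the transition state should be late. The partial bond to C4 was expected to be a little shorter than the partial bond to C3. The forecaster reasoned that the lost conjugation should push the barrier up, and that freezing the chain into a cycle should add to it.

Now the calculation. The transition state it locates has a single imaginary frequency of 1537i cm-1. The path runs in one stage. For the bond that forms, the optimised structures have H3-C4 measuring 1.11 Å at the product end of the path and H3-C4 measuring 1.45 Å at the transition state. The forecast of 1.40 Å for H3-C4 is 0.05 Å shorter than the calculated value and counts as a hit. For the bond that breaks, the same structures along the path have H3-C3 measuring 1.10 Å at the reactant end of the path and H3-C3 measuring 1.44 Å at the transition state. The forecast of 1.46 Å for H3-C3 is 0.02 Å longer than the calculated value and counts as a hit.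

Next comes the height of the step. For the energies, barriers are counted from the minimum at the reactant end of the path; unless something else is named they are given in free energy (harmonic, 1 atm), in the gas phase, at M06-2X/def2-TZVP//B3LYP-D3(BJ)/def2-SVP. Across the step lies a reaction energy in free energy (harmonic, 1 atm) between the minima at the two ends of the path at M06-2X/def2-TZVP//B3LYP-D3(BJ)/def2-SVP in the gas phase that comes to 3.6 kcal/mol. To get from one end to the other, the hydrogen has to cross a barrier of 37.0 kcal/mol in free energy (harmonic, 1 atm) above the minimum at the reactant end of the path at M06-2X/def2-TZVP//B3LYP-D3(BJ)/def2-SVP in the gas phase. The blind forecast of 37.0 kcal/mol for the barrier in free energy (harmonic, 1 atm) above the minimum at the reactant end of the path at M06-2X/def2-TZVP//B3LYP-D3(BJ)/def2-SVP in the gas phase is exactly the calculated value and counts as a hit.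

That leaves the question of how far the bonds have come. By bond order is meant the Wiberg bond order in the IAO basis, by charge the IAO charge, at B3LYP-D3(BJ)/def2-SVP. Around the migrating hydrogen the computed structure shows an H3-C4 bond order of 0.44 at the transition state and an H3-C3 bond order of 0.46. Along the chain, the new double bonds stand at a C3-C1 bond order of 1.42 and a C2-C7 bond order of 1.51. The old double bonds stand at a C1-C2 bond order of 1.41 and a C7-C4 bond order of 1.30. The carbon that gives up the hydrogen shows C3 with a charge of -0.39 e at the reactant end of the path and C3 with a charge of -0.33 e at the transition state. The carbon that receives it shows C4 with a charge of -0.14 e at the reactant end of the path and C4 with a charge of -0.20 e at the transition state. H3-C4 has made 48% of its change in bond order, and H3-C3 has made 52% of its change in bond order. On average the two forming and breaking bonds stand at 50% of their change in bond order. The blind forecast that the transition state would be late does not hold: this is a central transition state.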